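Which bonds does the step `[CH:5]#[N+:3][CH2-:1].CS/[CH:4]=[CH:7]/C>>CS[C@H:4]1[CH:5]=[N:3][CH2:1][C@@H:7]1C` make, which does it lose, and what does it yield? On the alkene `C/[CH:7]=[CH:4]/SC`, C4 bears a methylthio group and one hydrogen, and C7 bears a methyl group and one hydrogen; on the ylide `[CH:5]#[N+:3][CH2-:1]`, C5 bears one hydrogen and C1 bears two. The step drawn here, read from left to right, is a 1,3-dipolar cycloaddition of a nitrile ylide to an alkene. In the ylide, C5 is triply bonded to N3, which bears a formal positive charge, and N3 is joined to C1, which bears a formal negative charge. The alkene joins C4 and C7 by a double bond. Two bonds form: C5-C4 and C1-C7. C4-C7 drops to a single bond, and the triple bond at N3 becomes a double bond to C5. The drawing breaks no bond. The product `CS[C@H:4]1[CH:5]=[N:3][CH2:1][C@@H:7]1C` is a neutral five-membered ring of four carbons and one nitrogen. C4 and C7 are stereocentres in it as drawn. A reaction energy is the difference between the separate, relaxed molecules of the two sides; the energies are electronic, in the gas phase; both levels are run on one set of geometries, from B3LYP-D3(BJ)/def2-SVP. This step's reaction energy is -68.6 kcal/mol at B3LYP-D3(BJ)/def2-SVP and -64.0 kcal/mol at B3LYP-D3(BJ)/def2-TZVP: the reaction energy shifts by +4.6 kcal/mol. In this class, with 262 steps counted, the shift has its median at +4.9 kcal/mol; +4.1 kcal/mol to +5.8 kcal/mol holds eight of ten; this step is among those counted and lies inside that span. On a further step of the class, the reaction energy at B3LYP-D3(BJ)/def2-TZVP is estimated as the one at B3LYP-D3(BJ)/def2-SVP plus 4.9 kcal/mol; 0.9 kcal/mol is the margin (how far that span reaches from its median); it is the shift's spread that the margin measures: how near either level comes to the true value is another matter. For this step the rule yields -68.6 kcal/mol plus 4.9 kcal/mol, that is -63.7 kcal/mol, against -64.0 kcal/mol at B3LYP-D3(BJ)/def2-TZVP, 0.3 kcal/mol away, inside the margin. For steps of this kind the more reliable ωB97M-V/def2-TZVP puts the reaction energy about 12 kcal/mol lower than B3LYP-D3(BJ)/def2-TZVP does, which would make it about -76 kcal/mol for this step.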